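`C/[C:3](=[CH:8]/[CH-:2][N+:1](c1c(F)c(F)c(F)c(F)c1F)=[CH2:10])[CH3:7]`

When H7 goes from C7 to C10, how far has it got at the transition state, and what does the trip cost?

The step as drawn: `C/[C:3](=[CH:8]/[CH-:2][N+:1](c1c(F)c(F)c(F)c(F)c1F)=[CH2:10])[CH3:7]>>C[C:3](/[CH:8]=[CH:2]\[N:1](c1c(F)c(F)c(F)c(F)c1F)[CH3:10])=[CH2:7]`.

As drawn, from left to right, this step is a [1,6] shift of hydrogen from a methyl group, cis to the dipole on the far carbon of the vinyl group, to the methylene end of a vinyl azomethine ylide, giving an N-methyl-1-aminodiene.

Reading the left side: N1 carries the formal plus charge, a ring with five fluorines, a double bond to the methylene carbon C10 and a single bond to C2, which carries the formal minus charge. C2 is joined to C8, C8 is double-bonded to C3, and C3 holds two methyl groups, one of them C7, the group that gives up H7. On the right both formal charges are gone, and C10 is a methyl carbon on N1.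

One bond forms, H7-C10, and one breaks, H7-C7. The drawing also rewrites the chain: C7-C3 rises to a double bond, C8-C2 rises to a double bond, C3-C8 drops to a single bond, and N1-C10 drops to a single bond.

Open points for later me: How long are the two bonds to H7 at the saddle point? Has one of them come further than the other? Does H7 pick up charge on the way? How do the chain bonds stand at that moment?

Geometry comes first. The saddle point has a single imaginary frequency of 686i cm-1. Its two bonds to H7 come out as H7-C10 at 1.58 Å and H7-C7 at 1.24 Å at the transition state. For scale, the breaking bond starts from an H7-C7 distance of 1.12 Å at the reactant end of the path, and the forming bond ends at an H7-C10 distance of 1.10 Å at the product end of the path.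

Now for progress, with one convention to note: the bond orders are of Wiberg's kind, in the IAO basis and the charges are IAO charges, at B3LYP-D3(BJ)/def2-SVP. H7-C10 stands at 28% of its change in bond order at the transition state, and H7-C7 stands at 30% of its change in bond order. At the transition state, H7-C7 and H7-C10 are about equally far along.

Next, the chain. The stretch between C2 and C3 carries a C8-C2 bond order of 1.40 at the transition state beside a C3-C8 bond order of 1.47. The two outer bonds carry a C7-C3 bond order of 1.24 and an N1-C10 bond order of 1.20.

Then the travelling hydrogen: H7 holds a charge of 0.13 e on H7 at the reactant end of the path, next to a charge of 0.14 e on H7 at the transition state.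

Placing the saddle point on the path: this is an early transition state. Along the path the bonds change in one stage.

How high is the climb, and where does it end? Here the level is ωB97M-V/def2-TZVP//B3LYP-D3(BJ)/def2-SVP in the gas phase, energies are told in electronic energy and a barrier is measured from the minimum at the reactant end of the path, save where something else is named. The calculation gives a barrier of 5.2 kcal/mol at ωB97M-V/def2-TZVP//B3LYP-D3(BJ)/def2-SVP in the gas phase, in electronic energy, above the minimum at the reactant end of the path. The step finishes with a reaction energy of -32.2 kcal/mol at ωB97M-V/def2-TZVP//B3LYP-D3(BJ)/def2-SVP in the gas phase, in electronic energy, between the minima at the two ends of the path.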